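`C[C:10](=[O:9])[C:3](C(F)(F)F)=[C:7]=[O:2].CS(=O)(=O)/[N:8]=[CH:1]/C>>CS(=O)(=O)[N:8]1[C:7](=[O:2])[C:3](C(F)(F)F)=[C:10](C)[O:9][C@@H:1]1C`

`CC[C:3](=[C:7]=[O:2])[C:10](C)=[O:9].CS(=O)(=O)/[N:8]=[CH:1]/C>>CC[C:3]1=[C:10](C)[O:9][C@@H:1](C)[N:8](S(C)(=O)=O)[C:7]1=[O:2]`

One class holds both reactions shown: taken from left to right as drawn, either one is a [4+2] cycloaddition of an alpha-oxoketene with an imine to a 2,3-dihydro-1,3-oxazin-4-one.

The one change between the two reactions is the group on C3: a trifluoromethyl group in the trifluoromethyl member, an ethyl group in the ethyl member. On the left-hand side of each reaction stand two molecules. One is the alpha-oxoketene, in which C3 carries that group, is doubly bonded to C7, the ketene carbon, and is singly bonded to C10, the carbonyl carbon of an acetyl group with O9 as its oxygen. The other is the imine, with a double bond between C1 and N8, a methyl group on C1 and a methylsulfonyl group on N8. On the right-hand side stands one molecule, built around a six-membered ring. That ring runs through O9, C1, N8, C7, C3 and C10. In both members the right-hand side has two bonds that the left-hand side lacks: O9-C1 forms and C7-N8 forms. No pair of atoms bonded on the left-hand side is separated on the right-hand side. C1-N8 drops to a single bond, C3-C7 drops to a single bond, and O9-C10 drops to a single bond. C10-C3 rises to a double bond. The changed group sits on C3 on both sides, an atom whose bonds change. C3 is an end of neither new bond; it is next to C7, an end of C7-N8, and next to C10, which bears O9, an end of O9-C1.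

Both reaction energies are defined alike: the difference between the separate, relaxed molecules of the two sides, with the left-hand side subtracted; lower means further towards the negative; at 1.0 kcal/mol or less apart, two reaction energies are too close to call; only the level changes; the reaction energies stay electronic and in the gas phase; reactants and products keep the structures optimised at B3LYP-D3(BJ)/def2-SVP, at whichever level their energy is computed. The reaction energies at M06-2X/def2-TZVP are -33.8 kcal/mol (the trifluoromethyl member) and -35.1 kcal/mol (the ethyl member); the difference comes to 1.3 kcal/mol, and the lower value belongs to the ethyl member. The trifluoromethyl member's reaction energy at ωB97M-V/def2-TZVP amounts to -33.0 kcal/mol, the ethyl member's to -34.4 kcal/mol: a difference of 1.4 kcal/mol, and the ethyl member lies lower. The ethyl member's reaction energy less the trifluoromethyl member's equals the energy of an exchange on paper, in which the ethyl member's reaction runs forwards and the trifluoromethyl member's backwards. The shifts from M06-2X/def2-TZVP to ωB97M-V/def2-TZVP are +0.8 kcal/mol (the trifluoromethyl member) and +0.7 kcal/mol (the ethyl member): the difference goes from -1.3 kcal/mol to -1.4 kcal/mol, a change of 0.1 kcal/mol. From 35 reactions of this class 40 pairs were formed and counted: signs aside, the median is 0.9 kcal/mol for a reaction energy's shift and 0.4 kcal/mol for a difference's change, and 0.6 kcal/mol bounds the change in eight pairs out of ten; a lower member is named at M06-2X/def2-TZVP in 30 pairs; at ωB97M-V/def2-TZVP that member stays lower in 28, gives way in none, and the call is too close in 2; this pair was itself counted. On a further pair from this class, the difference at M06-2X/def2-TZVP is kept as the estimate at ωB97M-V/def2-TZVP, with 0.6 kcal/mol either way covering eight cases out of ten; the lower member stays the lower in 28 of 30 pairs that can be ranked; one reaction energy alone shifts by 0.9 kcal/mol in the median, at least double the 0.4 kcal/mol of a difference; the counts compare one setting with the other and give no verdict on either level. Carried over unchanged, this pair's difference would be off by 0.1 kcal/mol, within the 0.6 kcal/mol allowed; the ranking is the same both times: the ethyl member lies lower at M06-2X/def2-TZVP and at ωB97M-V/def2-TZVP.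

How often such an estimate holds was counted on some computed cases of the class; for further cases it may hold less often.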